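`CCC[CH2:5][OH:7].c1csc([CH:1]=[O:8])c1`

A propyl chain sits on C5, and a thiophene ring, attached through its carbon next to sulfur, sits on C1: `CCC[CH2:5][OH:7].c1csc([CH:1]=[O:8])c1>>CCC[CH:5]=[O:7].c1csc([CH2:1][OH:8])c1`. As drawn, from left to right, this step is an uncatalysed transfer of two hydrogens from an alcohol to a carbonyl group. The alcohol carries O7 on its end carbon C5, and C5 also bears H5 and one further hydrogen, while O7 bears H7. The aldehyde has C1 doubly bonded to O8, with one hydrogen on C1 beside the ring. That ring has five members, four carbons and one sulfur. H5 passes from C5 to C1: H5-C5 breaks and H5-C1 forms. H7 passes from O7 to O8: O7-H7 breaks and H7-O8 forms. C5-O7 rises to a double bond, and the alcohol becomes the aldehyde butanal, with one hydrogen left on C5. C1-O8 drops to a single bond, and the aldehyde becomes an alcohol whose carbon C1 bears two hydrogens and whose O8 bears the former H7. The geometries are those optimised in the gas phase, and a solvent model enters by single-point energies on them; all barriers rest on electronic energies from B3LYP-D3(BJ)/def2-SVP; the zero of every barrier is the separated molecules. This step's barrier stands at 20.6 kcal/mol in the gas phase and at 21.9 kcal/mol in a conductor-like polarizable continuum model of toluene: the change of medium shifts the barrier by +1.3 kcal/mol. In the class as counted, 249 steps, this change of medium moves the barrier by +1.4 kcal/mol in the median; +1.0 kcal/mol to +1.7 kcal/mol covers eight of ten steps; this step belongs to those counted and lies within that span. Turning to a further step of this class, the estimate of the barrier in the conductor-like model of toluene is the value in the gas phase plus 1.4 kcal/mol; that estimate has a margin of 0.4 kcal/mol, the farthest that the span runs from its median; no error of a continuum model is in that margin, only the spread of the shift. With this step's own numbers the rule reads 20.6 kcal/mol plus 1.4 kcal/mol, or 22.0 kcal/mol; in the conductor-like model of toluene the calculation finds 21.9 kcal/mol; the two lie 0.1 kcal/mol apart, inside the margin; the barrier in the gas phase, left as it is, lies 1.3 kcal/mol from the value computed in the conductor-like model of toluene. On the same geometries the more reliable ωB97M-V/def2-TZVP gives this step a gas-phase barrier of 28.9 kcal/mol.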